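Looking at `COc1ccccc1[C:3]([O:2][CH2:6][C:1]#[CH:4])=[CH2:5]>>COc1ccccc1[C:3](=[O:2])[CH2:5][CH:4]=[C:1]=[CH2:6]`, the forecaster thought of one continuous reorganisation running around the ring of six atoms C5, C3, O2, C6, C1 and C4. The step drawn here, read from left to right, is a propargyl Claisen-type [3,3]-sigmatropic rearrangement to an allene.

The drawing itself settles a good deal. O2 is an ether oxygen joined to C3 and C6. C3 carries the aryl ring with its ortho methoxy group and is doubly bonded to the terminal methylene C5. C6 is a methylene joined to the alkyne carbon C1, and C4 is the alkyne terminus. On the product side, C5-C4 forms and O2-C6 breaks. C3-O2 rises to a double bond, C5-C3 drops to a single bond, C6-C1 rises to a double bond, and the triple bond C1-C4 becomes a double bond. The ether has become an aryl ketone whose side chain ends in an allene.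

The forecaster reasoned that the barrier would be set by the partial loss of carbon-oxygen bonding and the partial gain of the new carbon-carbon bond. It reasoned that the strong carbonyl being born at C3 and O2 would offset that cost. The aryl group on C3 should conjugate with the developing carbonyl, and that should trim the barrier a little. The forecaster argued that C4 would have to bend from its linear alkyne geometry as the allene developed, so it expected C5-C4 to stay fairly long at the saddle point. O2-C6 was expected to be clearly stretched at the same point. The forecaster pictured a central transition state on the way from reactant to product.

Now the calculation. What follows is electronic energy at B3LYP-D3(BJ)/def2-TZVP on geometries from B3LYP-D3(BJ)/def2-SVP in the gas phase wherever nothing else is named, with each barrier counted from the minimum at the reactant end of the path. The climb to the saddle point comes out as a 21.6 kcal/mol barrier in electronic energy above the minimum at the reactant end of the path at B3LYP-D3(BJ)/def2-TZVP//B3LYP-D3(BJ)/def2-SVP in the gas phase. The blind forecast of 29.0 kcal/mol for the barrier in electronic energy above the minimum at the reactant end of the path at B3LYP-D3(BJ)/def2-TZVP//B3LYP-D3(BJ)/def2-SVP in the gas phase lies 7.4 kcal/mol over the calculated value. Over the whole step the calculation has a reaction energy in electronic energy between the minima at the two ends of the path at B3LYP-D3(BJ)/def2-TZVP//B3LYP-D3(BJ)/def2-SVP in the gas phase that comes to -29.4 kcal/mol.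

The stationary point at the top of this path carries a single imaginary frequency of 479i cm-1, and along the path the bonds change in one stage. C5-C4 makes up 67% of the stretching of the two forming and breaking bonds in the imaginary mode, and O2-C6 makes up 33% of the stretching of the two forming and breaking bonds in the imaginary mode.

The geometry of the two drawn changes comes next. The new bond ends up with a C5-C4 distance of 1.51 Å at the product end of the path, and the optimised structure of the saddle point has a C5-C4 distance of 2.06 Å at the transition state. The forecast of 2.25 Å for C5-C4 is 0.19 Å longer than the calculated value. For the bond being broken, the path starts from an O2-C6 distance of 1.42 Å at the reactant end of the path, and the structure at the top has an O2-C6 distance of 1.65 Å at the transition state. The forecast of 1.95 Å for O2-C6 is 0.30 Å longer than the calculated value.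

Lengths alone leave open how far the electrons have moved, and bond orders speak to that. By bond order is meant the Wiberg bond order in the IAO basis, by charge the IAO charge, at B3LYP-D3(BJ)/def2-SVP. The two bonds drawn as forming and breaking show a bond order of 0.42 for C5-C4 at the transition state and a bond order of 0.66 for O2-C6. Along the ring the calculation places a bond order of 1.22 for C3-O2 and a bond order of 1.27 for C6-C1. Completing the ring come a bond order of 1.43 for C5-C3 and a bond order of 2.40 for C1-C4.

How far along the path does this place the saddle point? C5-C4 stands at 42% of its change in bond order, and O2-C6 stands at 30% of its change in bond order. On average the two forming and breaking bonds stand at 36% of their change in bond order, with a synchronicity of 0.84 at the transition state. The blind forecast that the transition state would be central does not hold: the saddle point is early.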